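Take `CC(C)(C)[C:4]1=[CH:8]C[CH:6]=[CH:7]1.N#C[C:3]#[CH:5]>>CC(C)(C)[C:4]1=[CH:7][C@H:6]2C[C@@H:8]1[CH:5]=[C:3]2C#N`: the bonds to make are C8-C5 and C6-C3, and no bond has to be broken outright. The step drawn here, read from left to right, is a Diels-Alder reaction with an alkyne as the dienophile. The diene is `CC(C)(C)[C:4]1=[CH:8]C[CH:6]=[CH:7]1`, a five-membered carbon ring whose double bonds, C8-C4 and C7-C6, are joined through C4-C7, with a methylene carbon linking C8 and C6. A tert-butyl group is attached to C4, an inner carbon of the diene, and the diene ends C8 and C6 each bear one hydrogen. The alkyne is `[CH:5]#[C:3]C#N`: C3 carries the cyano group and C5 carries a hydrogen. C8-C4 drops to a single bond, C7-C6 drops to a single bond, and C4-C7 rises to a double bond. C5-C3 goes from a triple to a double bond. The product `CC(C)(C)[C:4]1=[CH:7][C@H:6]2C[C@@H:8]1[CH:5]=[C:3]2C#N` has a new six-membered carbon ring, closed by the two new bonds, with the methylene carbon bridging C8 and C6 across it. C8 and C6 are now bridgehead carbons, and the new alkene C5-C3 bears the hydrogen on C5 and the cyano group on C3. Barriers from the separated molecules, in electronic energy, in the gas phase, on geometries optimised at B3LYP-D3(BJ)/def2-SVP. From B3LYP-D3(BJ)/def2-SVP to ωB97M-V/def2-TZVP this step's barrier goes from 9.3 kcal/mol to 15.6 kcal/mol: by +6.3 kcal/mol. Computed alike, 377 steps of its class show a median move of +6.2 kcal/mol; eight of ten moves range from +4.8 kcal/mol to +8.3 kcal/mol: this step lies inside that span. What carries over to a next step computed alike is the barrier at B3LYP-D3(BJ)/def2-SVP plus the class's median, with an allowance of 2.1 kcal/mol, as an estimate of the barrier at ωB97M-V/def2-TZVP: no fewer than eight of ten counted steps lay within the allowance. With no median added, this step's two barriers, 9.3 kcal/mol and 15.6 kcal/mol, are 6.3 kcal/mol apart; the median puts the sum at 15.5 kcal/mol, a distance of 0.1 kcal/mol: within the allowance. This step belongs to the 377 steps counted.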